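Six atoms make up the ring in which the bonds change in `CCOC(=O)C[N+:1]([B-:9](F)(F)[CH2:6][CH:2]=[CH2:3])=[CH2:5]>>CCOC(=O)C[N:1]([B:9](F)F)[CH2:5][CH2:3][CH:2]=[CH2:6]`: C3, C2, C6, B9, N1 and C5. On the left, boron carries two fluorines, the chain that starts at C6, and N1. That nitrogen is doubly bonded to the methylene carbon C5 and also carries the arm with the ethyl ester. On the right, boron keeps its two fluorines and N1, and the chain with the terminal alkene now stands on C5.

The step drawn here, read from left to right, is a transfer of the allyl group from boron to the imine carbon within the adduct of an allylborane with an imine, over a ring of six, giving an aminoborane.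

C3-C5 forms, C6-B9 breaks, C2-C6 rises to a double bond, C3-C2 drops to a single bond and N1-C5 drops to a single bond. At the transition state the six atoms lie roughly as in the boat form of cyclohexane. How high is the pass over that boat? And when a chemist quotes its height, which kind of energy, which method and which surroundings stand behind the figure?

Energies are given in electronic energy at ωB97M-V/def2-TZVP//B3LYP-D3(BJ)/def2-SVP in the gas phase and a barrier is counted from the reactant at its lowest located minimum, unless something else is named. The step faces a barrier that comes to 13.9 kcal/mol in electronic energy above the reactant at its lowest located minimum at ωB97M-V/def2-TZVP//B3LYP-D3(BJ)/def2-SVP in the gas phase.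

Now go through the kinds of energy, one at a time. With zero-point energy included, the step shows a barrier that comes to 14.2 kcal/mol in electronic energy with zero-point energy above the reactant at its lowest located minimum at ωB97M-V/def2-TZVP//B3LYP-D3(BJ)/def2-SVP in the gas phase. Taken as enthalpy, the pass stands at a barrier that comes to 13.4 kcal/mol in enthalpy above the reactant at its lowest located minimum at ωB97M-V/def2-TZVP//B3LYP-D3(BJ)/def2-SVP in the gas phase. Free energy comes next, first with all low modes kept harmonic, and the calculation has a barrier that comes to 15.7 kcal/mol in free energy (harmonic, 1 atm) above the reactant at its lowest located minimum at ωB97M-V/def2-TZVP//B3LYP-D3(BJ)/def2-SVP in the gas phase. With the low modes treated after Grimme, the step shows a barrier that comes to 15.3 kcal/mol in free energy (low modes after Grimme, 1 atm) above the reactant at its lowest located minimum at ωB97M-V/def2-TZVP//B3LYP-D3(BJ)/def2-SVP in the gas phase.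

The standard state of a free energy is the reference concentration or pressure at which each species is taken to be present when that free energy is quoted. Changing it, the harmonic treatment comes to a barrier that comes to 15.7 kcal/mol in free energy (harmonic, 1 M) above the reactant at its lowest located minimum at ωB97M-V/def2-TZVP//B3LYP-D3(BJ)/def2-SVP in the gas phase. The Grimme treatment on that footing comes to a barrier that comes to 15.3 kcal/mol in free energy (low modes after Grimme, 1 M) above the reactant at its lowest located minimum at ωB97M-V/def2-TZVP//B3LYP-D3(BJ)/def2-SVP in the gas phase.

Next the method changes. Keeping the structures of the saddle point and of the minima on both sides as B3LYP-D3(BJ)/def2-SVP gave them, the barrier in electronic energy above the reactant at its lowest located minimum in the gas phase is 10.4 kcal/mol at B3LYP-D3(BJ)/def2-SVP, 12.9 kcal/mol at B3LYP/6-31G(d), 9.2 kcal/mol at PBE0-D3(BJ)/def2-SVP, 14.1 kcal/mol at ωB97X-D/6-311+G(d,p) and 13.9 kcal/mol at ωB97M-V/def2-TZVP. Each alternative can also be held against the method that made the geometries. First, in electronic energy in the gas phase, the change from B3LYP-D3(BJ)/def2-SVP to B3LYP/6-31G(d)//B3LYP-D3(BJ)/def2-SVP raises the barrier, counted from the reactant at its lowest located minimum, by 2.5 kcal/mol. Next, in electronic energy in the gas phase, the change from B3LYP-D3(BJ)/def2-SVP to PBE0-D3(BJ)/def2-SVP//B3LYP-D3(BJ)/def2-SVP lowers the barrier, counted from the reactant at its lowest located minimum, by 1.2 kcal/mol. Then, in electronic energy in the gas phase, the change from B3LYP-D3(BJ)/def2-SVP to ωB97X-D/6-311+G(d,p)//B3LYP-D3(BJ)/def2-SVP raises the barrier, counted from the reactant at its lowest located minimum, by 3.7 kcal/mol.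

The surroundings come last, with two continuum treatments for each of two solvents. Taking the first solvent, at B3LYP-D3(BJ)/def2-SVP, in electronic energy, a conductor-like polarizable continuum model of acetonitrile in place of the gas phase moves the barrier, counted from the reactant at its lowest located minimum, by 0.6 kcal/mol: the two values count as about the same. With its other model, at B3LYP-D3(BJ)/def2-SVP, in electronic energy, the SMD (solvation model based on density) continuum model of acetonitrile in place of the gas phase moves the barrier, counted from the reactant at its lowest located minimum, by 0.4 kcal/mol: the two values count as about the same. Turning to the second solvent, at B3LYP-D3(BJ)/def2-SVP, in electronic energy, a conductor-like polarizable continuum model of toluene in place of the gas phase moves the barrier, counted from the reactant at its lowest located minimum, by 0.5 kcal/mol: the two values count as about the same. With its other model, at B3LYP-D3(BJ)/def2-SVP, in electronic energy, the SMD (solvation model based on density) continuum model of toluene in place of the gas phase moves the barrier, counted from the reactant at its lowest located minimum, by 0.3 kcal/mol: the two values count as about the same.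

Where does the step lead?

The path closes with a reaction energy that comes to -27.6 kcal/mol in electronic energy between the minima at the two ends of the path at B3LYP-D3(BJ)/def2-SVP in the gas phase.

The step closes with a reaction energy that comes to -28.6 kcal/mol in electronic energy between the minima at the two ends of the path at ωB97M-V/def2-TZVP//B3LYP-D3(BJ)/def2-SVP in the gas phase.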